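At the reactant end of the path every bond still stands as drawn on the left of this scheme: `c1n[cH:7][n:5][n:9][cH:3]1.c1cncc(C[C:2]#[CH:6])c1>>c1cncc(C[c:2]2[cH:7]nc[cH:3][cH:6]2)c1.[N:9]#[N:5]`. The first partner, `c1[cH:3][n:9][n:5][cH:7]n1`, is a six-membered ring of three carbons and three nitrogens. C3 and C7 stand opposite each other in that ring, and each carries a hydrogen. N9 and N5 are bonded to each other, N9 to C3 and N5 to C7, so one way round the ring from C3 to C7 runs through both of these nitrogens. The other way round runs through one carbon and the third nitrogen, and neither of those two atoms carries a label. The second partner, `[CH:6]#[C:2]Cc1cccnc1`, is a pyridine ring with a methylene group on it, and that methylene holds a terminal alkyne. C2 is the inner alkyne carbon, bonded to the methylene, and C6 is the outer one, with its hydrogen.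

The drawing asks for two new bonds, C3-C6 and C7-C2, and the loss of two old ones, C3-N9 and N5-C7. C2 and C6 then sit in a new pyridine ring with C3 and C7, and N9 and N5 leave as dinitrogen, `N#N`. The methylene now joins two pyridine rings in `c1cncc(Cc2cccnc2)c1`.

As drawn, from left to right, this step is a Diels-Alder reaction of a triazine or pyridazine with an alkyne in which dinitrogen leaves in the same kinetic step. From the saddle point the path followed at this level leads down to the aromatic ring and dinitrogen; at the bicyclic adduct's geometry, far below the saddle point, it crosses a nearly flat shelf, falling only a little, without stopping at a minimum: on this path cycloaddition and loss of dinitrogen are one step.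

Unless the sentence names something else, read every energy as electronic energy at B3LYP-D3(BJ)/def2-SVP in the gas phase and every barrier as measured from the complex of the two partners. By bond order is meant the Wiberg bond order in the IAO basis, by charge the IAO charge.

Where on the path does the transition state lie? The transition state is reached at 16% of the stretch of the path in which the bonds change. C3 and C7 carry all four bonds that change, so those two atoms are the ones to watch. In the calculation, the point at 16% of the stretch of the path in which the bonds change has an electronic energy at B3LYP-D3(BJ)/def2-SVP in the gas phase of 27.9 kcal/mol above the complex of the two partners, with 2.12 Å for C3-C6 (bond order 0.38), 2.22 Å for C7-C2 (0.31), 1.38 Å for C3-N9 (1.25), 1.38 Å for N5-C7 (1.24). How high is that climb? The calculation gives a barrier that comes to 27.9 kcal/mol above the complex of the two partners, in electronic energy at B3LYP-D3(BJ)/def2-SVP in the gas phase, and beside it stands a barrier that comes to 29.6 kcal/mol above the complex of the two partners, in electronic energy at ωB97M-V/def2-TZVP//B3LYP-D3(BJ)/def2-SVP in the gas phase. How far have the four bonds come at the transition state? At the transition state the four forming and breaking bonds stand, on average, at 20% of their change in bond order; under 40% counts as early and over 60% as late, so it is early; the per cent of the stretch measures something else, the place on the way.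

Do the forming bonds change together, and the breaking ones, or one after the other? Along the path C3-C6 and C7-C2 change together, and along the path C3-N9 and N5-C7 change together. What about the forming pair against the breaking pair? Along the path C3-C6 changes before C3-N9, and along the path C7-C2 changes before N5-C7. The path runs in two stages through a single transition state, with no minimum between them.

The pair to watch now is C3-N9 and N5-C7, the two bonds that hold N9 and N5 in the ring. In the computed path, the point at 51% of the stretch of the path in which the bonds change has an electronic energy at B3LYP-D3(BJ)/def2-SVP in the gas phase of 21.1 kcal/mol below the complex of the two partners, with 1.51 Å for C3-C6 (bond order 1.02), 1.51 Å for C7-C2 (0.99), 1.57 Å for C3-N9 (0.86), 1.55 Å for N5-C7 (0.86). From the point at 51% of that stretch the energy has 71.9 kcal/mol yet to fall to the minimum at the product end of the path. The computed step has a reaction energy that comes to -93.0 kcal/mol between the minima at the two ends of the path, in electronic energy at B3LYP-D3(BJ)/def2-SVP in the gas phase.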